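Which bonds have to be made and broken in `CCC(=O)[C@@H:6]1[CH:9]=[N:3][CH2:4]1>>CCC(=O)/[CH:6]=[CH:9]\[N:3]=[CH2:4]`? You can read that straight off the two sides. C6-C4 breaks, and that is the one bond lost outright. C6-C9 rises to a double bond, N3-C4 rises to a double bond, and C9-N3 drops to a single bond. Does any new pair of atoms become bonded? No: those three bonds all exist on the left already.

Now walk round the reactant with me. It holds a four-membered ring. Start at C6: it carries one hydrogen and the propanoyl group, and it is bonded to C9 and to C4. C9 bears a hydrogen and is double-bonded to N3. N3 is bonded to C4, a methylene carbon, and C4 is bonded back to C6. So the ring holds one nitrogen and three carbons, and its one double bond lies between C9 and N3.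

What does the right side look like? The ring is gone. You have an open chain running C6, C9, N3, C4, with a double bond at each end of it and a single bond in the middle. C4 is now a terminal methylene on N3.

Count valences and you see how the changes belong to each other. C6 and C4 have each lost a bond partner, and each makes up for it with a second bond to its neighbour, while C9 and N3 give up one of the two bonds they shared. As arrows, that is two electron pairs shifting round the four atoms.

What about the rest of the molecule? C6 is a stereocentre as drawn, with four different groups on it, and the product has no such centre. The propanoyl group stays attached at C6, and none of its bonds changes.

Energies are electronic, at B3LYP-D3(BJ)/def2-SVP; the barrier is counted from the minimum at the reactant end of the path; each number in a solvent rests on single points at the gas-phase geometries and is set against the gas phase; 0.5 kcal/mol or less counts as about the same.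

For this ring opening the calculation finds a barrier of 28.8 kcal/mol in the gas phase.

In the conductor-like model acetonitrile leaves the barrier unchanged to the tenth of a kcal/mol and toluene leaves it unchanged to the tenth of a kcal/mol: both count as about the same as in the gas phase.

In SMD acetonitrile raises the barrier by 1.2 kcal/mol and toluene raises it by 0.7 kcal/mol.

For acetonitrile SMD leaves the barrier 1.2 kcal/mol above the conductor-like model's, the larger of the two gaps between the models.

By charge is meant the IAO charge.

The labelled atoms are C6, the ring carbon bearing the propanoyl group, C9 and N3, the two ends of the ring's double bond as drawn, and C4, the ring methylene; at them C6-C4 breaks, C6-C9 rises to a double bond, N3-C4 rises to a double bond and C9-N3 drops to a single bond.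

The labelled atoms bear about as much charge, whatever its sign, at the transition state as at the reactant end of the path.

In every 100 steps computed alike whose labelled atoms bear about as much charge, signs aside, at the transition state, acetonitrile in the conductor-like model lowers the barrier in 51, raises it in 16 and leaves it about the same in 33: this step belongs to the 33 with about the same barrier; in SMD acetonitrile raises this step's barrier.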